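`CN(C)C(=O)[C@H:1]([O:5][C:6](C)=[O:7])[CH3:9]`

What happens to the barrier for loss of acetic acid when the group on O5 changes from 1-(dimethylcarbamoyl)ethyl to 1-cyanoethyl? In `C[C:6](=[O:7])[O:5][C@H:1]([CH3:9])C(=O)N(C)C` and `C[C:6](=[O:7])[O:5][C@@H:1]([CH3:9])C#N` the ester oxygen O5 is bonded to C1, and C1 also bears the methyl carbon C9. The change sits directly on C1, which carries the dimethylamide group in one ester and the cyano group in the other. C1 is an atom that loses a bond in the reaction, and C9 next to it gives up H9. On the other side of O5, C6 bears the carbonyl oxygen O7. H9-O7 forms, H9-C9 breaks and C1-O5 breaks, with the reacting atoms in a ring of six atoms at the transition state.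

The forecaster reasoned that C1 would acquire a share of positive charge at the transition state. It expected the cyano group to make that charge costly for lack of a lone pair placed to help. The forecaster argued that the nitrogen lone pair of the dimethylamide group would push density onto the carbonyl oxygen. That oxygen could then lean toward C1 and soften the charge there. The forecaster expected the 1-(dimethylcarbamoyl)ethyl member to have the lower barrier, and it guessed a size for the gap.

The level is ωB97M-V/def2-TZVP//B3LYP-D3(BJ)/def2-SVP in the gas phase and the energies are given in electronic energy, unless something else is named; a barrier is counted from the reactant at its lowest located minimum. The blind forecast that the 1-(dimethylcarbamoyl)ethyl member would have the lower barrier holds: the barrier in electronic energy above the reactant at its lowest located minimum at ωB97M-V/def2-TZVP//B3LYP-D3(BJ)/def2-SVP in the gas phase for the 1-cyanoethyl member, 53.2 kcal/mol, is higher than that for the 1-(dimethylcarbamoyl)ethyl member, 52.1 kcal/mol. As to the margin, the blind forecast of 3.0 kcal/mol for the gap by which the 1-(dimethylcarbamoyl)ethyl member would lie below the other, both barriers taken in electronic energy above the reactant at its lowest located minimum at ωB97M-V/def2-TZVP//B3LYP-D3(BJ)/def2-SVP in the gas phase, came out 1.9 kcal/mol too large, which counts as a hit. From one member to the other, the barrier in electronic energy above the reactant at its lowest located minimum at ωB97M-V/def2-TZVP//B3LYP-D3(BJ)/def2-SVP in the gas phase of the 1-cyanoethyl member lies 1.1 kcal/mol above that of the 1-(dimethylcarbamoyl)ethyl member.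

Next come the two transition states. Bond orders are Wiberg bond orders in the IAO basis, at B3LYP-D3(BJ)/def2-SVP. The bonds to ask about are C1-O5 on the carbon that carries the changed group, then H9-C9 on its neighbour, then H9-O7. In the calculation, the two members are about the same in the mean share of their change in bond order that the three forming and breaking bonds have made, the share of its change in bond order that H9-O7 has made, the share of its change in bond order that H9-C9 has made and the share of its change in bond order that C1-O5 has made, all at the transition state. The evenness of the bond changes has its own measure: the synchronicity at the transition state of the 1-(dimethylcarbamoyl)ethyl member, 0.88, is smaller than that at the transition state of the 1-cyanoethyl member, 0.94. Along the path, the transition state is central in both members. At the end of the step, the reaction energy in electronic energy between the separate, relaxed molecules of the two sides at ωB97M-V/def2-TZVP//B3LYP-D3(BJ)/def2-SVP in the gas phase for the 1-(dimethylcarbamoyl)ethyl member, 19.6 kcal/mol, is higher than that for the 1-cyanoethyl member, 15.3 kcal/mol. Last, on the method used for the geometries, the barrier in electronic energy above the reactant at its lowest located minimum at B3LYP-D3(BJ)/def2-SVP in the gas phase for the 1-cyanoethyl member, 47.2 kcal/mol, is higher than that for the 1-(dimethylcarbamoyl)ethyl member, 45.7 kcal/mol.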